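What could the forecaster see, and what could it not? It had the drawn structures, the bond that forms, the level, the medium and the questions asked; it had no number of the calculation. The step as drawn is `Cc1cc(C2CCC2)c[c:4]([N:9]=[N+:6]=[N-:3])[n:5]1>>Cc1cc(C2CCC2)c[c:4]2[n:9][n:6][n:3][n:5]12`. As drawn, from left to right, this step is an azide-tetrazole ring closure.

What can be read off the drawing? The starting molecule has a six-membered ring that contains one nitrogen. That nitrogen is N5, and its neighbour C4 carries the azide chain N9, N6, N3. On the other side of N5, a ring carbon bears the methyl group. The cyclobutyl group stands on another ring carbon. One new bond is drawn, N5-N3. The product carries a five-membered ring fused to the six-membered one.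

What has to be settled? Three things: how high the climb is, how long the forming bond is at the saddle point, and how far along the path that saddle point lies.

The forecaster pictured the lone pair of N5 attacking N3 as the azide group bends. It reasoned that the methyl group would slightly help the attack and also slightly oppose it. The cyclobutyl group was expected to be a spectator. The forecaster concluded that the substituents would have a small net effect on the barrier. The height should then depend on the parent closure, with the azide group bending and N5 giving up part of its lone-pair character. The forecaster assumed that the forming bond would lie roughly midway between its starting separation and its final single-bond length. That bond should be somewhat shorter than the midpoint because the bending costs energy before the bonding pays back. The transition state should then be central, resembling neither end of the path.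

Now the climb. Here the level is ωB97M-V/def2-TZVP//B3LYP-D3(BJ)/def2-SVP in the gas phase, energies are told in electronic energy with zero-point energy and a barrier is measured from the minimum at the reactant end of the path, save where something else is named. Does a surrounding medium move the barrier? Going from the gas phase to the SMD (solvation model based on density) continuum model of acetonitrile at B3LYP-D3(BJ)/def2-SVP, in electronic energy, lowers the barrier, counted from the minimum at the reactant end of the path, by 2.2 kcal/mol. The other continuum treatment of that solvent gives a second answer: going from the gas phase to a conductor-like polarizable continuum model of acetonitrile at B3LYP-D3(BJ)/def2-SVP, in electronic energy, lowers the barrier, counted from the minimum at the reactant end of the path, by 1.5 kcal/mol. The second solvent needs the same test, and going from the gas phase to the SMD (solvation model based on density) continuum model of toluene at B3LYP-D3(BJ)/def2-SVP, in electronic energy, lowers the barrier, counted from the minimum at the reactant end of the path, by 1.4 kcal/mol. Its other continuum treatment adds that going from the gas phase to a conductor-like polarizable continuum model of toluene at B3LYP-D3(BJ)/def2-SVP, in electronic energy, moves the barrier, counted from the minimum at the reactant end of the path, by 0.8 kcal/mol: the two values count as about the same. Does the answer hang on the method? One set of structures, the saddle point and the minima on both sides as optimised at B3LYP-D3(BJ)/def2-SVP, gives a barrier in electronic energy with zero-point energy above the minimum at the reactant end of the path in the gas phase of 19.2 kcal/mol at B3LYP-D3(BJ)/def2-SVP, 20.0 kcal/mol at M06-2X/6-31G(d), 19.8 kcal/mol at ωB97X-D/6-311+G(d,p), 20.6 kcal/mol at ωB97X-D/def2-SVP and 19.1 kcal/mol at ωB97M-V/def2-TZVP. The blind forecast of 20.0 kcal/mol for the barrier in electronic energy with zero-point energy above the minimum at the reactant end of the path at ωB97M-V/def2-TZVP//B3LYP-D3(BJ)/def2-SVP in the gas phase was 0.9 kcal/mol too high, which counts as a hit.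

Where does the path end, and does anything lie between its ends? The calculation arrives at a reaction energy that comes to -5.1 kcal/mol between the minima at the two ends of the path, in electronic energy with zero-point energy at ωB97M-V/def2-TZVP//B3LYP-D3(BJ)/def2-SVP in the gas phase. The path has a single stage.

What does the saddle point look like? The optimised structure has an N5-N3 distance of 2.00 Å at the transition state. The forecast of 1.95 Å for N5-N3 was 0.05 Å too short, which counts as a hit. The finished ring has an N5-N3 distance of 1.36 Å at the product end of the path.

A distance needs a scale, so what do the bonds themselves say? The bond orders are of Wiberg's kind, in the IAO basis and the charges are IAO charges, at B3LYP-D3(BJ)/def2-SVP. The saddle point carries a bond order of 0.43 for N5-N3 at the transition state, along with a bond order of 1.16 for C4-N9 and a bond order of 2.09 for N6-N3. And the two atoms that join? The calculation assigns -0.34 e on N5 at the reactant end of the path and -0.20 e on N5 at the transition state. For the end of the azide chain it assigns -0.14 e on N3 at the reactant end of the path and -0.09 e on N3 at the transition state. How far along is the new bond? N5-N3 has covered 35% of the way to its product bond order. The blind forecast that the transition state would be central does not hold: the transition state is early.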